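The first thing the forecaster saw was a borane already bound to a carbonyl oxygen: `CC(C)(c1cc(F)cc(F)c1)[CH:3]=[O+:7][BH3-:8]>>CC(C)(c1cc(F)cc(F)c1)[CH2:3][O:7][BH2:8]`.

As drawn, from left to right, this step is a hydride shift from boron to carbon in the Lewis adduct of a borane and a carbonyl compound.

What can be read off the drawing? On the left, B8 carries H8 and two further hydrogens and is bonded to O7, and O7 is double-bonded to C3. O7 bears a formal positive charge and B8 a formal negative one. C3 has one hydrogen and is joined to a quaternary carbon, which carries two methyl groups and a phenyl ring with two fluorine atoms. On the right, the former H8 stands on C3, C3-O7 has dropped to a single bond, and the formal charges are gone. H8-C3 forms and B8-H8 breaks.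

How easy should the transfer be? The forecaster reasoned that coordination of the borane to O7 should make C3 strongly electrophilic. It thought that the two fluorine atoms should raise that electrophilicity a little. The forecaster argued that the boron-hydrogen bond should be weak and polarised toward hydrogen, and that the forming carbon-hydrogen bond should be strong. The main cost was expected to come from the cyclic geometry of the shift and from a partial loss of boron-oxygen bonding. The forecaster judged the height of the barrier from these items.

Where should the transition state lie along the path? The forecaster reasoned that the step should release much energy. A strong carbon-hydrogen bond and a strong boron-oxygen single bond were expected to replace a boron-hydrogen bond and a dative interaction. The forecaster concluded that the transition state should be early, that B8-H8 should be only a little stretched, and that H8-C3 should still be long.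

Is there a genuine saddle point between the two ends? The optimised structure has a single imaginary frequency of 241i cm-1, and the path has a single stage.

How high does that saddle point stand? The level is M06-2X/def2-TZVP//B3LYP-D3(BJ)/def2-SVP in the gas phase and the energies are given in electronic energy, unless something else is named; a barrier is counted from the reactant at its lowest located minimum. On the geometries optimised at B3LYP-D3(BJ)/def2-SVP, the saddle point's and those of the minima on both sides, the barrier in electronic energy above the reactant at its lowest located minimum in the gas phase comes to 17.1 kcal/mol at B3LYP-D3(BJ)/def2-SVP, 16.4 kcal/mol at B3LYP-D3(BJ)/6-31G(d), 16.1 kcal/mol at B3LYP-D3(BJ)/def2-TZVP, 16.2 kcal/mol at M06-2X/6-31G(d) and 15.4 kcal/mol at M06-2X/def2-TZVP. The blind forecast of 10.0 kcal/mol for the barrier in electronic energy above the reactant at its lowest located minimum at M06-2X/def2-TZVP//B3LYP-D3(BJ)/def2-SVP in the gas phase lies 5.4 kcal/mol under the calculated value.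

Where is H8 at the saddle point, seen from carbon? The optimised product has an H8-C3 distance of 1.10 Å at the product end of the path, and the saddle point has an H8-C3 distance of 2.12 Å at the transition state. The forecast of 1.45 Å for H8-C3 is 0.67 Å shorter than the calculated value.

And seen from boron? The path begins with a B8-H8 distance of 1.22 Å at the reactant end of the path and reaches a B8-H8 distance of 1.24 Å at the transition state. The forecast of 1.35 Å for B8-H8 is 0.11 Å longer than the calculated value.

Which of these two bonds carries the motion across the saddle point? H8-C3 makes up 99% of the stretching of the two forming and breaking bonds in the imaginary mode, and B8-H8 makes up 1% of the stretching of the two forming and breaking bonds in the imaginary mode.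

What happens to the electrons on the way up? The charges are IAO charges and the bond orders are of Wiberg's kind, in the IAO basis, at B3LYP-D3(BJ)/def2-SVP. On carbon, the calculation has a charge of 0.28 e on C3 at the reactant end of the path, and then a charge of 0.33 e on C3 at the transition state. On boron, it has a charge of -0.25 e on B8 at the reactant end of the path, and then a charge of -0.19 e on B8 at the transition state. The migrating atom has a charge of -0.02 e on H8 at the reactant end of the path, and then a charge of -0.03 e on H8 at the transition state.

What of the two bonds to O7? The saddle point has a C3-O7 bond order of 1.57 and a B8-O7 bond order of 0.51.

How far have the bonds that form and break come by then? The computed structure has an H8-C3 bond order of 0.05 and a B8-H8 bond order of 0.89. H8-C3 has made 3% of its change in bond order, and B8-H8 has made 8% of its change in bond order. The two forming and breaking bonds have made 5% of their change in bond order on average. B8-H8 and H8-C3 are about equally far along at the transition state. The shift has a synchronicity of 0.56 at the transition state. The blind forecast that the transition state would be early holds: this is an early transition state.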